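A: Start with the drawing, `COC(=O)c1ccc([C@@:7]2(C(F)(F)F)[CH2:6][C:5](=O)[O:9]2)cc1>>COC(=O)c1ccc([C:7](C(F)(F)F)=[CH2:6])cc1.O=[C:5]=[O:9]`. C7 carries a trifluoromethyl group, an aryl ring with a methyl ester in the para position, and O9. Next to it stands the methylene carbon C6, which is joined to the carbonyl carbon C5. The lactone ring has four atoms.

B: Which bonds have to change?

A: C6-C5 and C7-O9 break. C6-C7 rises to a double bond, and O9-C5 rises to a double bond in the departing carbon dioxide.

A: As drawn, from left to right, this step is a loss of carbon dioxide from a beta-lactone ([2+2] cycloreversion to an alkene).

B: What would one expect from these structures alone?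

A: The forecaster reasoned that the C7-O9 bond would stretch well ahead of the C6-C5 bond. The forecaster pictured positive charge building at C7. The forecaster argued that the aryl ring would delocalize that charge, and that the para ester would blunt this help. The trifluoromethyl group should work against the charge and push the barrier upward. The forecaster judged that the ring opening, the stable carbon dioxide and a conjugated alkene would outweigh the two lost single bonds. The step should run downhill on balance.

B: On what footing do the energies stand?

A: What follows is electronic energy at ωB97M-V/def2-TZVP on geometries from B3LYP-D3(BJ)/def2-SVP in the gas phase wherever nothing else is named, with each barrier counted from the reactant at its lowest located minimum.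

B: How high is the saddle point?

A: The calculation finds a barrier in electronic energy above the reactant at its lowest located minimum at ωB97M-V/def2-TZVP//B3LYP-D3(BJ)/def2-SVP in the gas phase that comes to 46.6 kcal/mol. The blind forecast of 40.0 kcal/mol for the barrier in electronic energy above the reactant at its lowest located minimum at ωB97M-V/def2-TZVP//B3LYP-D3(BJ)/def2-SVP in the gas phase was 6.6 kcal/mol too low.

B: Which correction comes first?

A: Zero-point energy is the vibrational energy that a molecule keeps even in its lowest state. That term brings a barrier in electronic energy with zero-point energy above the reactant at its lowest located minimum at ωB97M-V/def2-TZVP//B3LYP-D3(BJ)/def2-SVP in the gas phase that comes to 44.4 kcal/mol.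

B: And enthalpy?

A: Here the step has a barrier in enthalpy above the reactant at its lowest located minimum at ωB97M-V/def2-TZVP//B3LYP-D3(BJ)/def2-SVP in the gas phase that comes to 44.7 kcal/mol.

B: Free energy next?

A: Its harmonic form gives a barrier in free energy (harmonic, 1 atm) above the reactant at its lowest located minimum at ωB97M-V/def2-TZVP//B3LYP-D3(BJ)/def2-SVP in the gas phase that comes to 44.0 kcal/mol. Going from electronic energy to free energy (harmonic, 1 atm) at B3LYP-D3(BJ)/def2-SVP in the gas phase lowers the barrier, counted from the reactant at its lowest located minimum, by 2.6 kcal/mol.

B: What do the low modes do?

A: The treatment after Grimme gives a barrier in free energy (low modes after Grimme, 1 atm) above the reactant at its lowest located minimum at ωB97M-V/def2-TZVP//B3LYP-D3(BJ)/def2-SVP in the gas phase that comes to 44.0 kcal/mol.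

B: And the standard state?

A: The harmonic treatment then gives a barrier in free energy (harmonic, 1 M) above the reactant at its lowest located minimum at ωB97M-V/def2-TZVP//B3LYP-D3(BJ)/def2-SVP in the gas phase that comes to 44.0 kcal/mol. With Grimme's low modes, the step has a barrier in free energy (low modes after Grimme, 1 M) above the reactant at its lowest located minimum at ωB97M-V/def2-TZVP//B3LYP-D3(BJ)/def2-SVP in the gas phase that comes to 44.0 kcal/mol.

B: Where does the step lead?

A: The path has a reaction energy of -12.0 kcal/mol in electronic energy between the minima at the two ends of the path at ωB97M-V/def2-TZVP//B3LYP-D3(BJ)/def2-SVP in the gas phase. The geometry method gives a reaction energy of -14.8 kcal/mol in electronic energy between the minima at the two ends of the path at B3LYP-D3(BJ)/def2-SVP in the gas phase. The products show a reaction energy of -9.2 kcal/mol in electronic energy between the separate, relaxed molecules of the two sides at ωB97M-V/def2-TZVP//B3LYP-D3(BJ)/def2-SVP in the gas phase. The blind forecast of -18.0 kcal/mol for the reaction energy in electronic energy between the separate, relaxed molecules of the two sides at ωB97M-V/def2-TZVP//B3LYP-D3(BJ)/def2-SVP in the gas phase was 8.8 kcal/mol too low.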